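In `C1CC1[C:3](=[CH2:9])[CH2:6][N:8]=[N+:7]=[N-:2]>>C1CC1[C:3]([CH2:9][N:2]=[N+:7]=[N-:8])=[CH2:6]`, a cyclopropyl group sits on C3, the central carbon of the allyl unit, and the reacting carbons C6 and C9 carry hydrogen alone. C3 is doubly bonded to the methylene carbon C9 and singly bonded to the methylene carbon C6, which carries the azide group through N8. Within that group N7 is the middle nitrogen and N2 the terminal one. Reading across the arrow, N2-C9 forms, N8-C6 breaks, C6-C3 rises to a double bond and C3-C9 drops to a single bond.

As drawn, from left to right, this step is a [3,3]-sigmatropic shift of an allylic azide (Winstein rearrangement). The molecules on the two sides of this step are the same, though atoms have changed places: the step is degenerate.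

The saddle point and the minima on both sides were optimised at B3LYP-D3(BJ)/def2-SVP, and every other level in this discussion is a single point on those geometries. How high is the barrier at the geometry's own level, and how far does the number differ at each of the other levels? What reaction energy does each level give?

What follows is electronic energy at B3LYP-D3(BJ)/def2-SVP in the gas phase, with each barrier counted from the reactant at its lowest located minimum, wherever nothing else is named.

One single point changes the basis set alone, and from B3LYP-D3(BJ)/def2-SVP to B3LYP-D3(BJ)/6-31G(d)//B3LYP-D3(BJ)/def2-SVP the barrier, counted from the reactant at its lowest located minimum, falls by 3.2 kcal/mol; both barriers are in electronic energy in the gas phase. Turning to a different functional and basis set, from B3LYP-D3(BJ)/def2-SVP to M06-2X/6-311+G(d,p)//B3LYP-D3(BJ)/def2-SVP the barrier, counted from the reactant at its lowest located minimum, rises by 2.1 kcal/mol; both barriers are in electronic energy in the gas phase. On the same structures, from B3LYP-D3(BJ)/def2-SVP to PBE0-D3(BJ)/def2-TZVP//B3LYP-D3(BJ)/def2-SVP the barrier, counted from the reactant at its lowest located minimum, moves by 0.4 kcal/mol: the two values count as about the same; both barriers are in electronic energy in the gas phase. Two levels remain in this account. For the former of them, from B3LYP-D3(BJ)/def2-SVP to ωB97M-V/def2-TZVP//B3LYP-D3(BJ)/def2-SVP the barrier, counted from the reactant at its lowest located minimum, rises by 2.0 kcal/mol; both barriers are in electronic energy in the gas phase. For the latter, from B3LYP-D3(BJ)/def2-SVP to ωB97X-D/def2-TZVP//B3LYP-D3(BJ)/def2-SVP the barrier, counted from the reactant at its lowest located minimum, rises by 3.8 kcal/mol; both barriers are in electronic energy in the gas phase.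

What, then, are the barriers themselves for this one saddle point? In the same sequence of levels, with the saddle point and the minima on both sides kept as optimised at B3LYP-D3(BJ)/def2-SVP, the barrier in electronic energy above the reactant at its lowest located minimum in the gas phase comes to 25.3 kcal/mol at B3LYP-D3(BJ)/def2-SVP, 22.1 kcal/mol at B3LYP-D3(BJ)/6-31G(d), 27.4 kcal/mol at M06-2X/6-311+G(d,p), 25.7 kcal/mol at PBE0-D3(BJ)/def2-TZVP, 27.3 kcal/mol at ωB97M-V/def2-TZVP and 29.1 kcal/mol at ωB97X-D/def2-TZVP.

Now the reaction energies, taken in that sequence once again. The calculation arrives at a reaction energy that comes to -0.1 kcal/mol between the reactant and the product, each at its lowest located minimum, in electronic energy at B3LYP-D3(BJ)/def2-SVP in the gas phase and at a reaction energy that comes to -0.2 kcal/mol between the reactant and the product, each at its lowest located minimum, in electronic energy at B3LYP-D3(BJ)/6-31G(d)//B3LYP-D3(BJ)/def2-SVP in the gas phase. Next stand a reaction energy that comes to 0.0 kcal/mol between the reactant and the product, each at its lowest located minimum, in electronic energy at M06-2X/6-311+G(d,p)//B3LYP-D3(BJ)/def2-SVP in the gas phase and a reaction energy that comes to -0.2 kcal/mol between the reactant and the product, each at its lowest located minimum, in electronic energy at PBE0-D3(BJ)/def2-TZVP//B3LYP-D3(BJ)/def2-SVP in the gas phase. The two remaining levels yield a reaction energy that comes to 0.0 kcal/mol between the reactant and the product, each at its lowest located minimum, in electronic energy at ωB97M-V/def2-TZVP//B3LYP-D3(BJ)/def2-SVP in the gas phase and a reaction energy that comes to -0.1 kcal/mol between the reactant and the product, each at its lowest located minimum, in electronic energy at ωB97X-D/def2-TZVP//B3LYP-D3(BJ)/def2-SVP in the gas phase.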